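Let us put on the board what the forecaster could see, and what it could not. It had the two reactants, `[H]/[N:8]=[C:3](\C)N` and `C[CH:4](C)[CH2:5]N`, the two products, `C[C:4](C)=[CH:5]N` and `C[CH:3](N)[NH2:8]`, and the bonds that change. It had no energy, no length and no bond order from any calculation.

We read the drawings ourselves. In the reactants H5 sits on C5, the carbon that bears the amino group, and H4 sits on C4, the carbon with the two methyl groups. In the products both hydrogens are on the other molecule. C3-H5 forms and N8-H4 forms; H5-C5 breaks and H4-C4 breaks. C4-C5 rises to a double bond, and C3-N8 drops to a single bond. At the transition state the reacting atoms form a ring of six atoms.

Now the reasoning from the structures alone. The forecaster pictured H5 going to C3 with hydride character and H4 going to N8 with protic character. It reasoned that the amino group on C5 should help H5 to leave. The forecaster thought that the nitrogen substituents on C3 would make this carbon a weak electrophile, so that the new bond to carbon should be the longer of the two. It thought N8 would be a good acceptor for a proton, so that the new bond to nitrogen should be the shorter one. For the height, the forecaster argued that a neutral ring in which two hydrogens change hands should cost what such transfers commonly cost. The forecaster judged that the two sides should lie near each other in energy, so it expected a central transition state with both new bonds partly made.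

The energies are electronic energies at B3LYP-D3/TZVP in the gas phase, each side as the set optimised it, each molecule on its own: the energies and the saddle point come from the RGD1 data set, which assigned the saddle point to this reaction with a trained classifier and reports no path followed from it at a DFT level. Ours are the bond orders (Wiberg, IAO basis) and the IAO charges, at B3LYP-D3(BJ)/def2-SVP on the set's geometries.

We begin with the geometry of the ring. On the carbon side, the optimised saddle point has C3-H5 at 1.43 Å at the transition state, opposite H5-C5 at 1.31 Å. The forecast of 1.42 Å for C3-H5 came out 0.01 Å too short, which counts as a hit. On the nitrogen side we find N8-H4 at 1.18 Å, opposite H4-C4 at 1.53 Å. For that length, the forecast of 1.30 Å for N8-H4 came out 0.12 Å too long, which counts as a hit.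

Next we ask what the bond orders say about the same picture. Between the two new bonds, the bond order of N8-H4 at the transition state, 0.61, is larger than that of C3-H5, 0.39. Between the two old ones, the bond order of H5-C5 at the transition state, 0.54, is larger than that of H4-C4, 0.31. The two heavy-atom bonds of the ring show C4-C5 with a bond order of 1.25 at the transition state and C3-N8 with a bond order of 1.27. Expressed as shares of the change, C3-H5 stands at 42% of its change in bond order, and N8-H4 stands at 65% of its change in bond order. Likewise H5-C5 stands at 43% of its change in bond order, and H4-C4 stands at 67% of its change in bond order. Over the ring, the four forming and breaking bonds have made 54% of their change in bond order on average, and we note a synchronicity of 0.85 at the transition state. As to where this saddle point stands between the two sides, the blind forecast that the transition state would be central holds: this is a central transition state.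

That leaves the energies. The two sides are separated by a 12.4 kcal/mol reaction energy. At this level, the separate products lie further above the separate reactants than the forecaster expected. The back reaction has a reverse barrier of 42.8 kcal/mol above the separate products. In the forward direction the calculation gives a 55.2 kcal/mol barrier above the separate reactants. On this height, the blind forecast of 46.0 kcal/mol for the barrier came out 9.2 kcal/mol too low.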